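`CC[B:4](CC)[CH2:8]/[CH:6]=[CH:3]/c1ccoc1>>CC[B:4](CC)[C@@H:3](c1ccoc1)[CH:6]=[CH2:8]` and `CC[B:4](CC)[CH2:8]/[CH:6]=[CH:3]/Cl>>CC[B:4](CC)[C@H:3](Cl)[CH:6]=[CH2:8]`.

As drawn, from left to right, either reaction is a 1,3-borotropic shift of an allylboron compound.

The single change between the two structures is the group on C3: the 3-furyl member carries a 3-furyl ring there, and the chloro member carries a chlorine atom. This ring is five-membered, with four carbons and one oxygen, and its point of attachment is a ring carbon that is not bonded to the oxygen. Each reactant is an allylborane in which boron, B4, bears two ethyl groups and the methylene carbon C8; C8 is bonded to C6, and C6 stands in a double bond to C3. The reactions share one set of bond changes. The new bond B4-C3 forms and B4-C8 breaks, while in the same step C6-C3 drops to a single bond and C8-C6 rises to a double bond. The varied group therefore sits directly on a reacting atom, the carbon that receives boron, and it stays there throughout. In each product, C3 is a stereocentre bearing hydrogen, the diethylboryl group, the varied group and a vinyl group whose terminal carbon is C8.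

Which barrier is the lower is said only for gaps over 1.0 kcal/mol; no structure is optimised anew for either level: the geometries are those of B3LYP-D3(BJ)/def2-SVP; electronic energy and the gas phase apply to every barrier here; both members' barriers are counted from the reactant at its lowest located minimum.

The barriers at B3LYP/def2-SVP are 19.5 kcal/mol for the 3-furyl member and 18.2 kcal/mol for the chloro member: the chloro member has the lower barrier, by 1.3 kcal/mol.

At B3LYP-D3(BJ)/def2-SVP, the 3-furyl member has a barrier of 16.4 kcal/mol and the chloro member one of 15.1 kcal/mol; the gap is 1.3 kcal/mol, and the lower barrier is the chloro member's.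

From B3LYP/def2-SVP to B3LYP-D3(BJ)/def2-SVP the 3-furyl member's barrier moves by -3.1 kcal/mol and the chloro member's by -3.1 kcal/mol; the gap, the chloro member's barrier less the 3-furyl member's, stays at -1.3 kcal/mol: unchanged to the tenth.

Taking the counted pairs of the class together, 90 pairs of 91 reactions, a barrier's move has a median size of 2.5 kcal/mol, a gap's move one of 0.8 kcal/mol, and eight of ten gaps move by no more than 1.1 kcal/mol; counted over the 57 pairs whose gap is called at B3LYP/def2-SVP: the same order at B3LYP-D3(BJ)/def2-SVP in 52, the other order in none, too close to call in 5; the count takes in this pair too.

Should a further pair of this class come up, carry the gap over from B3LYP/def2-SVP to B3LYP-D3(BJ)/def2-SVP unchanged and allow 1.1 kcal/mol, which covers eight cases of ten; against a gap's 0.8 kcal/mol, a barrier's own median move is 2.5 kcal/mol: twice as much or more; these numbers are on the change of level alone, not on how true either level is.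

This pair's gap moves by 0.0 kcal/mol, within the allowance of 1.1 kcal/mol; the chloro member has the lower barrier at B3LYP/def2-SVP and at B3LYP-D3(BJ)/def2-SVP alike: the order holds.

How often such an estimate holds was counted on some computed cases of the class; for further cases it may hold less often.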